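Question: what barrier and what transition state belong to the step `CO[C:2]1=[C:4](C(C)(C)C)[CH2:1][S:6](=O)(=O)[CH2:9]1>>CO[C:2]([C:4](C(C)(C)C)=[CH2:1])=[CH2:9].O=[S:6]=O`?

The forecaster could see the drawn structures, the bonds that change, the level of theory and the medium; it could see no number of the calculation. As drawn, from left to right, this step is a cheletropic loss of sulfur dioxide from a 3-sulfolene to a diene. The reactant `CO[C:2]1=[C:4](C(C)(C)C)[CH2:1][S:6](=O)(=O)[CH2:9]1` is a five-membered ring of four carbons and one sulfur. S6 carries two oxygen atoms and is bonded to the methylene carbons C1 and C9. The ring double bond joins C2, which bears the methoxy group, to C4, which bears the tert-butyl group. C1-S6 and C9-S6 break. C1-C4 and C2-C9 rise to double bonds, and C4-C2 drops to a single bond. The products are the diene `C=C(OC)C(=C)C(C)(C)C` and `O=S=O`.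

The forecaster reasoned that two strong single bonds would have to break, and that the conjugation of the diene and the stability of free sulfur dioxide would come back only near the end. Both substituents should still help. The forecaster thought that the tert-butyl and methoxy groups would press on each other across the ring double bond in the reactant. The forecaster mistakenly expected flattening of the carbon framework to relieve some of that pressure; the framework is already flat about C4-C2, and relief would come instead from lengthening or twisting that bond. The methoxy group should also stabilise the new double bond between C2 and C9. The forecaster concluded that the barrier would sit somewhat below that of a bare ring. Both carbon-sulfur bonds should be strongly stretched at the transition state, and the forecaster assigned each its own length. Sulfur would still interact with both carbons, while the diene would be only partly formed. The forecaster concluded that the transition state would be central.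

Energies come first in the answer. Unless something else is named, an energy here is an electronic energy at PBE0-D3(BJ)/def2-TZVP on geometries from B3LYP-D3(BJ)/def2-SVP in the gas phase, and a barrier is counted from the reactant at its lowest located minimum. For this step the calculation gives a barrier of 29.9 kcal/mol in electronic energy above the reactant at its lowest located minimum at PBE0-D3(BJ)/def2-TZVP//B3LYP-D3(BJ)/def2-SVP in the gas phase. The blind forecast of 30.0 kcal/mol for the barrier in electronic energy above the reactant at its lowest located minimum at PBE0-D3(BJ)/def2-TZVP//B3LYP-D3(BJ)/def2-SVP in the gas phase lies 0.1 kcal/mol over the calculated value and counts as a hit. The balance of the step as a whole is a reaction energy in electronic energy between the separate, relaxed molecules of the two sides at PBE0-D3(BJ)/def2-TZVP//B3LYP-D3(BJ)/def2-SVP in the gas phase that comes to 24.4 kcal/mol.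

Next come the two bonds to sulfur. The optimised reactant has C1-S6 at 1.83 Å at the reactant end of the path, alongside C9-S6 at 1.83 Å. Moving along the path, one meets C1-S6 at 2.38 Å at the transition state. The forecast of 2.32 Å for C1-S6 is 0.06 Å shorter than the calculated value and counts as a hit. The partner bond shows C9-S6 at 2.08 Å. The forecast of 2.46 Å for C9-S6 is 0.38 Å longer than the calculated value.

What remains is the look of the saddle point, and for that the electrons must be counted as well as the distances. Bond orders are Wiberg bond orders in the IAO basis and charges are IAO charges, at B3LYP-D3(BJ)/def2-SVP. The two bonds to sulfur carry a bond order of 0.32 for C1-S6 at the transition state and a bond order of 0.50 for C9-S6. Within the carbon chain the calculation places a bond order of 1.40 for C1-C4, a bond order of 1.21 for C2-C9 and a bond order of 1.40 for C4-C2. On the sulfur atom one finds a charge of 1.93 e on S6 at the reactant end of the path, set beside a charge of 1.55 e on S6 at the transition state. The methylene carbon next to C4 has a charge of -0.43 e on C1 at the reactant end of the path, set beside a charge of -0.30 e on C1 at the transition state. Its counterpart next to C2 has a charge of -0.47 e on C9 at the reactant end of the path, set beside a charge of -0.42 e on C9 at the transition state. Along the path the bonds change in one stage. In terms of progress, C1-S6 stands at 59% of its change in bond order at the transition state. For the partner bond, C9-S6 stands at 37% of its change in bond order. The two breaking bonds have made 48% of their change in bond order on average. The blind forecast that the transition state would be central holds: the transition state is central. On the same geometries the more reliable ωB97M-V/def2-TZVP gives this step a reaction energy of +15.5 kcal/mol.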